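The bonds to be made and broken carry their atom labels in this drawing: `N[O:6][CH2:4][CH:5](N)[CH:9]=O>>N[CH:5]=[CH2:4].N[O:6][CH:9]=O`. In this step, as in every member of its class, a carbon-oxygen bond forms, a carbon-carbon bond breaks, a carbon-oxygen bond breaks and a carbon-carbon single bond becomes a double bond; the members are steps that start from one molecule, all from two public data sets and recomputed here. Of a structure only the changing bonds, and which of them have an atom in common, decide on membership; 10 non-hydrogen atoms is the largest member's size.

C9-O6 is the one bond to make; C5-C9 and C4-O6 are the two to break. The two breaking bonds sit on neighbouring atoms, C5 and C4, and the bond to make joins their outer partners, C9 and O6. C5-C4, the bond between the neighbours, rises to a double bond. The starting material, `N[O:6][CH2:4][CH:5](N)[CH:9]=O`, is one open chain of three carbons. C9 is the aldehyde carbon at one end, with a double bond to its oxygen and one hydrogen. C5 is the middle carbon, with an amino group and one hydrogen. C4 is the methylene carbon at the other end, bonded to O6, and O6 carries an amino group of its own, which places nitrogen directly on oxygen. At the saddle point C4, C5, C9 and O6 form a ring of four atoms. The one molecule ends as two. In `N[O:6][CH:9]=O`, C9 bears O6 in place of C5, a formyl group on the oxygen of the nitrogen-oxygen unit. In `[CH2:4]=[CH:5]N`, the new double bond joins C5, which bears the amino group, to C4, now a bare methylene end.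

The two barriers told here count from the minimum at the reactant end of the path; in this class one molecule passes through the saddle point; all at B3LYP-D3(BJ)/def2-SVP, geometries and harmonic frequencies too, as an ideal gas at 298.15 K and 1 atm. To the electronic barrier are added the changes in zero-point energy and thermal enthalpy and the entropy term, which is minus the temperature times the change in entropy. This step has an electronic barrier of 56.7 kcal/mol; in free energy it stands at 55.4 kcal/mol: a correction of -1.3 kcal/mol. Four in five of 325 counted steps of the class show a correction from -4.6 kcal/mol to -1.5 kcal/mol, median -2.8 kcal/mol; this step's correction lies over that range. To estimate a further step of this class, take 2.8 kcal/mol off its electronic barrier and expect to be within 1.8 kcal/mol, as for at least four in five counted steps. On this step the rule predicts 53.9 kcal/mol, the calculation finds 55.4 kcal/mol, 1.5 kcal/mol away, inside the margin; the margin is the greater distance from the median to an end of the range, so a step past the end nearer the median may still fall inside it.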